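The ring of reacting atoms at the saddle point of `C1CC[CH:2]([CH2:9][O:1][CH:8]=[O:6])C1>>[OH:6][CH:8]=[O:1].C1CC[C:2](=[CH2:9])C1` has six members: reading round it gives H2, C2, C9, O1, C8, O6 and back to H2. As drawn, from left to right, this step is an ester pyrolysis (syn elimination of an acid from a carboxylic or carbonic ester).

The starting material, `O=COCC1CCCC1`, is cyclopentylmethyl formate. Its carbocycle has five carbons, all joined by single bonds, and it carries one side chain, a methylene carbon with the formate oxygen on it.

C2 is the ring carbon that holds this side chain. Besides C9 it bears two ring carbons and one hydrogen, H2. C9 is the methylene carbon: it bears C2, O1 and two hydrogens of its own. O1 is the ester oxygen, singly bonded to C9 and to C8. C8 is the formyl carbon, with one hydrogen, a single bond to O1 and a double bond to O6. O6 is the carbonyl oxygen and bears nothing else. The reacting atoms carry no substituent beyond these.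

Six bonds change. H2-C2 breaks and H2-O6 forms, which hands the ring hydrogen to the carbonyl oxygen. C9-O1 breaks, and that parts the molecule in two. C2-C9 rises to a double bond. O1-C8 rises to a double bond and C8-O6 drops to a single bond, so the two oxygens on C8 trade roles.

The hydrocarbon product, `[CH2:9]=[C:2]1CCCC1`, is methylenecyclopentane: its new double bond stands between the ring carbon C2, which now bears no hydrogen, and C9, a methylene end. The other product, `[O:1]=[CH:8][OH:6]`, is formic acid, with the former H2 on O6 and O1 as its carbonyl oxygen.

In this class one molecule passes through the saddle point; level, geometries and harmonic frequencies: B3LYP-D3(BJ)/def2-SVP; an ideal gas, 298.15 K, 1 atm; barriers count from the reactant at its lowest located minimum. Added here are the changes in zero-point energy and thermal enthalpy and the entropy term, which is minus the temperature times the change in entropy. This reaction's barrier: 48.7 kcal/mol in electronic energy, 44.3 kcal/mol in free energy; the correction is -4.4 kcal/mol. 208 reactions of the class are counted: their median correction is -4.8 kcal/mol, and four of five run from -5.8 kcal/mol to -3.8 kcal/mol; here it lies inside that range. For a further reaction of the class: its electronic barrier less 4.8 kcal/mol, margin 1.0 kcal/mol: enough in at least four of five counted reactions. Here: 48.7 kcal/mol less 4.8 kcal/mol leaves 43.9 kcal/mol, against 44.3 kcal/mol computed: 0.4 kcal/mol apart, inside the margin.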